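`C/[CH:5]=[C:7](\O)[CH:4](C)[CH:9]=O`

Two bonds carry this step: C5-C9 forms and C9-C4 breaks. In the reactant `C/[CH:5]=[C:7](\O)[CH:4](C)[CH:9]=O` the aldehyde carbon C9 is bonded to C4, a carbon that also bears a methyl group and is joined to C7. C7 bears the hydroxyl group and is double-bonded to C5, which holds a methyl group of its own. The formyl group therefore leaves one end of a three-carbon unit, C4, C7 and C5, and arrives at the other end. In the same step C5-C7 drops to a single bond and C7-C4 rises to a double bond, which gives `C[CH:5]([CH:9]=O)/[C:7](O)=[CH:4]\C`. Reactant and product have the same connectivity: a hydroxyl-bearing alkene carbon next to a carbon with a methyl and a formyl group. The two differ in the geometry drawn at the double bond. At the saddle point the reacting atoms C5, C7, C4 and C9 form a ring of four atoms. How high is the barrier for passing a formyl group across such a ring? What energy separates two end points of the same connectivity? How far does each answer depend on the level chosen for the energy? A convention is needed for these energies: unless something else is named, an energy here is an electronic energy at B3LYP-D3(BJ)/def2-SVP in the gas phase, and a barrier is counted from the minimum at the reactant end of the path. The geometry's own level comes first, and the calculation finds a barrier of 49.9 kcal/mol in electronic energy above the minimum at the reactant end of the path at B3LYP-D3(BJ)/def2-SVP in the gas phase. For the two ends of the path it yields a 0.1 kcal/mol reaction energy in electronic energy between the minima at the two ends of the path at B3LYP-D3(BJ)/def2-SVP in the gas phase. The next level keeps the basis set and leaves out the correction term named in the first, with a barrier of 50.4 kcal/mol in electronic energy above the minimum at the reactant end of the path at B3LYP/def2-SVP//B3LYP-D3(BJ)/def2-SVP in the gas phase. As for the shift, set against B3LYP-D3(BJ)/def2-SVP, B3LYP/def2-SVP//B3LYP-D3(BJ)/def2-SVP moves the barrier, counted from the minimum at the reactant end of the path, by 0.5 kcal/mol, which counts as about the same, both in electronic energy in the gas phase. The computed difference between the end points is a 0.2 kcal/mol reaction energy in electronic energy between the minima at the two ends of the path at B3LYP/def2-SVP//B3LYP-D3(BJ)/def2-SVP in the gas phase. The remaining level differs from the geometry's own in both parts of its name, and the single points come to a barrier of 51.5 kcal/mol in electronic energy above the minimum at the reactant end of the path at M06-2X/def2-TZVP//B3LYP-D3(BJ)/def2-SVP in the gas phase. For the end points they give a 0.2 kcal/mol reaction energy in electronic energy between the minima at the two ends of the path at M06-2X/def2-TZVP//B3LYP-D3(BJ)/def2-SVP in the gas phase. For the barrier, set against B3LYP-D3(BJ)/def2-SVP, M06-2X/def2-TZVP//B3LYP-D3(BJ)/def2-SVP raises the barrier, counted from the minimum at the reactant end of the path, by 1.7 kcal/mol, both in electronic energy in the gas phase.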